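`COC(=O)CC[C:3](=[O:2])[CH2:8][SiH3:9]>>COC(=O)CC[C:3]([O:2][SiH3:9])=[CH2:8]`

`FC(F)C[C:3](=[O:2])[CH2:8][SiH3:9]>>FC(F)C[C:3]([O:2][SiH3:9])=[CH2:8]`

Taken from left to right as drawn, the one reaction is a 1,3-shift of a silyl group from carbon to oxygen and so is the other.

The single change between the two structures is one group: a (methoxycarbonyl)methyl group in the (methoxycarbonyl)methyl member stands where a difluoromethyl group stands in the difluoromethyl member. The left-hand side of each reaction is a ketone, in which C3 carries O2 as its carbonyl oxygen and is joined to C8, a methylene carbon that bears the silyl group through Si9. The right-hand side of each is a silyl enol ether, with the silyl group on O2 and C8 as a terminal methylene carbon. In both members, Si9-O2 is a new bond on the right-hand side, and Si9-C8 is lost. C8-C3 is single on the left-hand side and double on the right-hand side; C3-O2 is double on the left-hand side and single on the right-hand side. The changed group has the same place on each side: it is bonded to a methylene carbon, and that methylene carbon is bonded to C3. It therefore sits on no atom whose bonds change and next to none, but further off, with one carbon between it and C3.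

Right-hand side less left-hand side, taken between the reactant and the product, each at its lowest located minimum: that is either member's reaction energy; two reaction energies within 1.0 kcal/mol of each other are too close to call; otherwise the more negative one is named as the lower; the structures of reactants and products were optimised once, in the gas phase, and both media use them; the four reaction energies are electronic energies, computed at B3LYP-D3(BJ)/def2-SVP. In the gas phase the (methoxycarbonyl)methyl member shows a reaction energy of -3.9 kcal/mol, the difluoromethyl member one of -5.1 kcal/mol; the two differ by 1.2 kcal/mol, with the difluoromethyl member the lower. In a conductor-like polarizable continuum model of acetonitrile the reaction energy of the (methoxycarbonyl)methyl member is -1.8 kcal/mol and that of the difluoromethyl member -2.8 kcal/mol; neither is named as the lower, since 1.0 kcal/mol is too close to call. On paper, the difluoromethyl member's reaction forwards and the (methoxycarbonyl)methyl member's backwards add up to an exchange, whose energy is the difluoromethyl member's reaction energy less the (methoxycarbonyl)methyl member's. The step from the gas phase to the conductor-like model of acetonitrile changes the reaction energy of the (methoxycarbonyl)methyl member by +2.1 kcal/mol and that of the difluoromethyl member by +2.3 kcal/mol: the difference goes from -1.2 kcal/mol to -1.0 kcal/mol, a change of 0.2 kcal/mol. For this class the count runs over 196 pairs, which draw on 185 reactions: a pair's difference changes by a median of 0.4 kcal/mol, against 1.9 kcal/mol for a reaction energy alone, both as sizes; in eight pairs out of ten the change is 0.7 kcal/mol or less; ranking is possible in the gas phase for 145 pairs: in the conductor-like model of acetonitrile the ranking comes out the same in 135, opposite in none, too close to call in 10; that count includes this pair. Given a further pair from this class, carry the difference in the gas phase over unchanged; eight times out of ten the difference in the conductor-like model of acetonitrile lies within 0.7 kcal/mol of that; the lower member stays the lower in 135 of 145 pairs that can be ranked; single reaction energies are shifted at least twice as much, 1.9 kcal/mol against 0.4 kcal/mol in the median; the counts compare one setting with the other and give no verdict on the continuum model. Held against that rule, this pair's difference changes by 0.2 kcal/mol, within the rule's 0.7 kcal/mol; and a ranking is possible in the gas phase (the difluoromethyl member lower) but not in the conductor-like model of acetonitrile.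

How often such an estimate holds was counted on some computed cases of the class; for further cases it may hold less often.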